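How high is the pass between the two structures on this board? Here they are: `CN(C)C(=O)C[N+:3]([B-:8](F)(F)[CH2:5][CH:6]=[CH2:4])=[CH2:7]>>CN(C)C(=O)C[N:3]([B:8](F)F)[CH2:7][CH2:4][CH:6]=[CH2:5]`.

Let us start with the left side. N3 carries a formal plus charge and a double bond to C7, a bare methylene end. N3 also bears a methylene link to the dimethylamide group. B8, with a formal minus charge, is bonded to N3 and holds two fluorines and the allyl group, attached through C5.

Now compare the right side. C4-C7 forms and C5-B8 breaks. C6-C5 rises to a double bond, while C4-C6 drops to a single bond and N3-C7 drops to a single bond. As drawn, from left to right, this step is a transfer of the allyl group from boron to the imine carbon within the adduct of an allylborane with an imine, over a ring of six, giving an aminoborane.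

That leaves several questions open. How long are the two key bonds at the saddle point? How far has each come? Where between the two ends does the saddle point lie?

The six reacting atoms lie roughly as in the boat form of cyclohexane. The optimised structure has C4-C7 at 2.11 Å and C5-B8 at 1.87 Å at the transition state. To judge progress, we need our terms: the bond orders are of Wiberg's kind, in the IAO basis and the charges are IAO charges, at B3LYP-D3(BJ)/def2-SVP. C4-C7 has made 44% of its change in bond order at the transition state, and C5-B8 has made 36% of its change in bond order. Where does that put the crossing? The saddle point is early, with a synchronicity of 0.90 at the transition state. The path runs in one stage.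

What about the remaining bonds of the ring? In the allyl part we find a bond order of 1.34 for C6-C5 at the transition state and a bond order of 1.47 for C4-C6. Around the nitrogen we find a bond order of 1.38 for N3-C7 and a bond order of 0.89 for B8-N3.

Does the methylene end take up charge on the way to the saddle point? The calculation places C7 with a charge of -0.05 e at the reactant end of the path beside C7 with a charge of -0.10 e at the transition state.

Now we can return to the height of the pass. For the energies, what follows is electronic energy at ωB97M-V/def2-TZVP on geometries from B3LYP-D3(BJ)/def2-SVP in the gas phase, with each barrier counted from the minimum at the reactant end of the path, wherever nothing else is named. The climb comes out as a barrier of 12.6 kcal/mol above the minimum at the reactant end of the path, in electronic energy at ωB97M-V/def2-TZVP//B3LYP-D3(BJ)/def2-SVP in the gas phase. And where does the step end? The computed answer is a reaction energy that comes to -26.3 kcal/mol between the minima at the two ends of the path, in electronic energy at ωB97M-V/def2-TZVP//B3LYP-D3(BJ)/def2-SVP in the gas phase.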